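`CCS[B:7](SCC)[CH2:5][C:1](C)=[O:3]`

Boron B7 in `CCS[B:7](SCC)[CH2:5][C:1](C)=[O:3]>>CCS[B:7](SCC)[O:3][C:1](C)=[CH2:5]` carries two ethylthio groups, each bound through sulfur, and its remaining bond goes to the methylene carbon C5; next to that, C5 is bonded to the carbonyl carbon C1, which bears a methyl group and the oxygen O3.

As drawn, from left to right, this step is a 1,3-shift of boron from carbon to oxygen in an alpha-boryl ketone.

The reactant is a ketone with boron on the carbon beside the carbonyl group, and its oxygen O3 has no bond to boron. The product is a boron enolate: O3 links B7 to C1, and C5 is a terminal methylene group at the end of a carbon-carbon double bond. B7-O3 forms, and B7-C5 breaks. C5-C1, a single bond on the reactant side, rises to a double bond, and C1-O3, double on the reactant side, drops to a single bond. In the reactant, C5 has four single bonds, to B7, to C1 and to two hydrogens; in the product, its neighbours are C1 and two hydrogens. Boron's neighbours in the product are two sulfur atoms and O3. The product has no carbonyl group, and the reactant has no carbon-carbon double bond.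

The geometries come from B3LYP-D3(BJ)/def2-SVP and stay the same at both levels; reaction energies are differences between the reactant and the product, each at its lowest located minimum; all energies are electronic energies in the gas phase.

At M06-2X/def2-TZVP this step's reaction energy is -10.9 kcal/mol; at ωB97M-V/def2-TZVP it is -8.3 kcal/mol, a shift of +2.6 kcal/mol.

Among the 68 steps counted for this class, the shift has its median at +2.8 kcal/mol; +2.5 kcal/mol to +3.6 kcal/mol holds eight of ten; this step, one of those counted, lies inside that span.

For a further step of this class, add 2.8 kcal/mol to its reaction energy at M06-2X/def2-TZVP to estimate the one at ωB97M-V/def2-TZVP, allowing 0.8 kcal/mol (how far that span reaches from its median); it is the shift's spread that the margin measures: how near either level comes to the true value is another matter.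

On this step: -10.9 kcal/mol plus 2.8 kcal/mol gives -8.1 kcal/mol; at ωB97M-V/def2-TZVP the calculation gives -8.3 kcal/mol, 0.2 kcal/mol away, inside the margin.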